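Start with what you can read off the drawing: `Fc1cccc([N:7]=[N+:8]=[N-:4])c1.C[Se][CH:1]=[CH2:5]>>C[Se][C@@H:1]1[N:4]=[N:8][N:7](c2cccc(F)c2)[CH2:5]1`. In the azide, `[N-:4]=[N+:8]=[N:7]c1cccc(F)c1`, the aryl ring sits on N7, and that ring carries a fluorine in the meta position. N8 is the middle nitrogen, with the formal plus charge, and N4 is the terminal nitrogen, with the formal minus charge and no substituent. What about the partner, `[CH2:5]=[CH:1][Se]C`? There C1 carries a selenium atom with a methyl group on it, and one hydrogen, while C5 is a plain methylene end with two hydrogens.

Now compare the two sides. In the product, `C[Se][C@H:1]1[CH2:5][N:7](c2cccc(F)c2)[N:8]=[N:4]1`, C5 is bonded to N7, the nitrogen with the aryl ring, and C1, the carbon with the selenium group, is bonded to N4. So N7-C5 forms and N4-C1 forms: two bonds, one new ring. C5-C1 drops to a single bond, and N7-N8 drops to a single bond too. The product as drawn holds a ring of five atoms.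

As drawn, from left to right, this step is a 1,3-dipolar cycloaddition of an azide to an alkene.

Now you want the path itself, and you need two conventions for it. Unless something else is named, an energy here is an electronic energy at B3LYP-D3(BJ)/def2-SVP in the gas phase and a barrier is counted from the complex of the two partners. Also, by bond order is meant the Wiberg bond order in the IAO basis.

How high is the pass? The calculation gives a barrier of 21.1 kcal/mol at B3LYP-D3(BJ)/def2-SVP in the gas phase, in electronic energy, above the complex of the two partners. Beside it stands a barrier of 25.1 kcal/mol at ωB97M-V/def2-TZVP//B3LYP-D3(BJ)/def2-SVP in the gas phase, in electronic energy, above the complex of the two partners.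

Where on the path does that pass lie, then? The transition state lies at 45% of the stretch of the path in which the bonds change. And how far have the two forming bonds come there? Early or late is judged here by the bond orders: on average the two forming bonds have come 35% of their way at the transition state (early under 40%, late over 60%), which makes it early; the place on the way, in per cent of the stretch, is a second measure.

Now look at the atom pairs N7 and C5, and N4 and C1. In the calculation, the point at 51% of the stretch of the path in which the bonds change has an electronic energy at B3LYP-D3(BJ)/def2-SVP in the gas phase of 20.6 kcal/mol above the complex of the two partners, with 2.05 Å for N7-C5 (bond order 0.42), 2.09 Å for N4-C1 (0.44).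

Do N7-C5 and N4-C1 change together, or one after the other? Along the path N7-C5 and N4-C1 change together.

Keep your eye on N7-C5 and N4-C1 once again. On the computed path, the point at 99% of the stretch of the path in which the bonds change has an electronic energy at B3LYP-D3(BJ)/def2-SVP in the gas phase of 13.2 kcal/mol below the complex of the two partners, with 1.56 Å for N7-C5 (bond order 0.92), 1.56 Å for N4-C1 (0.95). The path goes on beyond the point at 99% of that stretch: the energy there is still 8.6 kcal/mol above the minimum at the product end of the path. The step has a -21.8 kcal/mol reaction energy at B3LYP-D3(BJ)/def2-SVP in the gas phase, in electronic energy, between the minima at the two ends of the path.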